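The bonds to be made and broken in `C/[N:7]=[C:4](N)\[CH:9]=[CH:2]/C>>C[N:7]1[CH:2](C)[CH:9]=[C:4]1N` lie among four atoms: N7, C4, C9 and C2. By its class are meant the steps of two public data sets, computed anew, that share its pattern of bonds formed, broken and changed in order between the same elements. One bond forms, C2-N7, and the three other bonds in play change their order, with none of them lost outright.

The reactant is an open-chain amidine that carries a propenyl group on its central carbon. That carbon is C4: it bears an amino group, is joined to N7 by a double bond and is joined to C9 by a single bond. N7 bears a methyl group and no hydrogen. C9 bears one hydrogen and is joined to C2 by a double bond. C2 bears one hydrogen and a methyl group. The two double bonds are conjugated, and N7 and C2 stand at the two ends of the chain N7, C4, C9, C2, three bonds apart and unconnected in the reactant.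

These two ends are the atoms that meet. C2-N7 forms. C9-C2 drops to a single bond. C4-C9 rises to a double bond. C4-N7 drops to a single bond. The amino group on C4 and the two methyl groups stay attached as drawn on both sides of the arrow, and no hydrogen changes its place.

The product is a ring of four atoms with a single double bond in it. C2 is now a saturated ring carbon bearing its methyl group and one hydrogen, and N7 now bears three single bonds.

Geometries from B3LYP-D3(BJ)/def2-SVP; on them electronic energies in the gas phase, barriers from the minimum at the reactant end of the path. Between M06-2X/def2-TZVP and ωB97M-V/def2-TZVP this step's barrier moves by -2.2 kcal/mol: from 65.1 kcal/mol to 62.9 kcal/mol. Among the 261 steps of its class computed alike the median move is -1.6 kcal/mol; between -2.2 kcal/mol and -1.2 kcal/mol lie eight of ten: this step lies at the lower edge of that span. Add the class's median to a barrier at M06-2X/def2-TZVP: in eight of ten or more of these steps the sum lay within 0.6 kcal/mol of the barrier at ωB97M-V/def2-TZVP; on a next step of the class allow for as much. For this step too the sum came within the allowance: 63.5 kcal/mol, 0.6 kcal/mol from its barrier at ωB97M-V/def2-TZVP; taken as it is, the barrier at M06-2X/def2-TZVP misses that at ωB97M-V/def2-TZVP by 2.2 kcal/mol; this step is itself among the 261 steps counted.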